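`CCC[C:8]1=[CH:6][CH2:4][S:7](=O)(=O)[CH2:9][CH:1]=[C:3]1C`

The bonds to break are C4-S7 and C9-S7, in `CCC[C:8]1=[CH:6][CH2:4][S:7](=O)(=O)[CH2:9][CH:1]=[C:3]1C>>CCC/[C:8]([CH:6]=[CH2:4])=[C:3](\C)[CH:1]=[CH2:9].O=[S:7]=O`. I count two bonds broken, and both sit on S7. I walk the ring from S7: C4, C6, C8, C3, C1, C9, and back to S7. That makes seven ring atoms. S7 carries two oxygens, and they stay on it. C8 carries the propyl chain and C3 carries the methyl group. C4 and C9 are the two methylene carbons beside S7. Once S7 has gone, those two carbons are the ends of a chain. C4-C6 rises to a double bond. C1-C9 rises to a double bond. C8-C3 rises to a double bond. C6-C8 drops to a single bond. C3-C1 drops to a single bond. I have the structures straight, so I can name the step.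

The step drawn here, read from left to right, is a cheletropic loss of sulfur dioxide from a 2,7-dihydrothiepine 1,1-dioxide to a hexa-1,3,5-triene whose middle double bond is cis along the chain. In the triene that forms, the chain runs cis through the middle double bond, so the two other groups on that bond, one of them a methyl group, stand cis to each other; whether the bond is labelled E or Z depends only on the priority ranks of its groups.

Now the open questions. How high is the barrier? What happens to it when I change the level and keep the structures? And what reaction energy does each level give? The level is B3LYP-D3(BJ)/def2-SVP in the gas phase and the energies are given in electronic energy, unless something else is named; a barrier is counted from the reactant at its lowest located minimum. The saddle point and the minima on both sides were optimised at B3LYP-D3(BJ)/def2-SVP. Every other level is a single point on those geometries.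

I take the shifts before the barriers. I fix the order now, one functional after another, and I stick to it. In electronic energy in the gas phase, the change from B3LYP-D3(BJ)/def2-SVP to B3LYP/6-31G(d)//B3LYP-D3(BJ)/def2-SVP moves the barrier, counted from the reactant at its lowest located minimum, by 0.7 kcal/mol, which counts as about the same. I write that down and go to the next name. In electronic energy in the gas phase, the change from B3LYP-D3(BJ)/def2-SVP to PBE0-D3(BJ)/def2-SVP//B3LYP-D3(BJ)/def2-SVP raises the barrier, counted from the reactant at its lowest located minimum, by 8.8 kcal/mol. Next name on my list. In electronic energy in the gas phase, the change from B3LYP-D3(BJ)/def2-SVP to M06-2X/6-311+G(d,p)//B3LYP-D3(BJ)/def2-SVP raises the barrier, counted from the reactant at its lowest located minimum, by 10.3 kcal/mol. One name remains. In electronic energy in the gas phase, the change from B3LYP-D3(BJ)/def2-SVP to ωB97X-D/def2-TZVP//B3LYP-D3(BJ)/def2-SVP raises the barrier, counted from the reactant at its lowest located minimum, by 15.7 kcal/mol.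

Now the barriers themselves, in the same order, with the geometry's own level at the head. I begin from a barrier of 24.1 kcal/mol in electronic energy above the reactant at its lowest located minimum at B3LYP-D3(BJ)/def2-SVP in the gas phase. Then I set down a barrier of 23.4 kcal/mol in electronic energy above the reactant at its lowest located minimum at B3LYP/6-31G(d)//B3LYP-D3(BJ)/def2-SVP in the gas phase. The next entry is a barrier of 32.9 kcal/mol in electronic energy above the reactant at its lowest located minimum at PBE0-D3(BJ)/def2-SVP//B3LYP-D3(BJ)/def2-SVP in the gas phase. Then comes a barrier of 34.4 kcal/mol in electronic energy above the reactant at its lowest located minimum at M06-2X/6-311+G(d,p)//B3LYP-D3(BJ)/def2-SVP in the gas phase. My list closes with a barrier of 39.8 kcal/mol in electronic energy above the reactant at its lowest located minimum at ωB97X-D/def2-TZVP//B3LYP-D3(BJ)/def2-SVP in the gas phase.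

One question is left, the reaction energy. On one side stands the ring, on the other the triene and sulfur dioxide. I keep the same order of levels. I begin from a reaction energy in electronic energy between the separate, relaxed molecules of the two sides at B3LYP-D3(BJ)/def2-SVP in the gas phase that comes to 17.6 kcal/mol. Then I set down a reaction energy in electronic energy between the separate, relaxed molecules of the two sides at B3LYP/6-31G(d)//B3LYP-D3(BJ)/def2-SVP in the gas phase that comes to 11.4 kcal/mol. The next entry is a reaction energy in electronic energy between the separate, relaxed molecules of the two sides at PBE0-D3(BJ)/def2-SVP//B3LYP-D3(BJ)/def2-SVP in the gas phase that comes to 28.6 kcal/mol. Then comes a reaction energy in electronic energy between the separate, relaxed molecules of the two sides at M06-2X/6-311+G(d,p)//B3LYP-D3(BJ)/def2-SVP in the gas phase that comes to 23.3 kcal/mol. My list closes with a reaction energy in electronic energy between the separate, relaxed molecules of the two sides at ωB97X-D/def2-TZVP//B3LYP-D3(BJ)/def2-SVP in the gas phase that comes to 25.5 kcal/mol.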